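What can a forecaster see before any calculation? The drawn structures, and no number at all. The step is `C/[CH:1]=[CH:2]\N[NH:9][CH:7]=O>>C[CH:1]([CH:7]=O)[CH:2]1N[NH:9]1`. On the left, C1 carries the methyl group and is double-bonded to C2; C2 is joined to an unlabelled nitrogen, that nitrogen to N9, and N9 to the formyl carbon C7. On the right, C1 carries both the methyl group and the formyl group, and C2 belongs to a three-membered ring with the two nitrogens. The drawing therefore demands this much: C7-C1 forms, N9-C2 forms, N9-C7 breaks, and C2-C1 drops to a single bond. It cannot say what this costs, how long the changing bonds are at the top of the climb, or where on the path that top lies.

What should the step cost? The forecaster reasoned that the reactant would start out well stabilized. It expected the formyl group to be conjugated with a nitrogen lone pair as in an amide, and it expected the nitrogen on C2 to donate into the double bond. The forecaster argued that the product would lose both stabilizations and would take on a three-membered ring with two nitrogens. The forecaster concluded that the step should run uphill. It reasoned that a cyclic arrangement of four atoms would add to the cost of the barrier.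

What should the bonds look like at the top? The forecaster pictured the forming C7-C1 as moderately advanced. It reasoned that the closure onto C2 should be well underway, because only then could the bond between N9 and the formyl carbon release. The forecaster inferred that an uphill step should push the transition state toward the product side, so it should lie late.

Each of these claims needs a number behind it. What follows is electronic energy at B3LYP-D3(BJ)/def2-SVP in the gas phase wherever nothing else is named, with each barrier counted from the minimum at the reactant end of the path. How far apart do the two ends of the path lie? The computed path carries a 25.2 kcal/mol reaction energy in electronic energy between the minima at the two ends of the path at B3LYP-D3(BJ)/def2-SVP in the gas phase. And the climb itself? The calculation gives a barrier of 74.5 kcal/mol in electronic energy above the minimum at the reactant end of the path at B3LYP-D3(BJ)/def2-SVP in the gas phase. The blind forecast of 55.0 kcal/mol for the barrier in electronic energy above the minimum at the reactant end of the path at B3LYP-D3(BJ)/def2-SVP in the gas phase was 19.5 kcal/mol too low.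

Next comes the geometry, one contact at a time. For the new carbon-carbon contact, the optimised structure has C7-C1 measuring 1.90 Å at the transition state, and the path closes with C7-C1 measuring 1.52 Å at the product end of the path. The blind forecast of 2.00 Å for C7-C1 at the transition state was 0.10 Å too long, which counts as a hit. For the new contact between nitrogen and carbon, the computed geometry holds N9-C2 measuring 1.74 Å, with N9-C2 measuring 1.44 Å at the product end of the path to come. The blind forecast of 1.85 Å for N9-C2 at the transition state was 0.11 Å too long, which counts as a hit. And the bond that breaks? The path opens with N9-C7 measuring 1.37 Å at the reactant end of the path and comes to N9-C7 measuring 1.57 Å at the transition state. N9-C2 at the transition state, 1.74 Å, is longer than N9-C7, 1.57 Å.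

Distances are one measure, and a sceptic wants a second. Two further quantities come in here: the bond orders are of Wiberg's kind, in the IAO basis and the charges are IAO charges. What do the two new bonds look like in those terms? The bond order of C7-C1 at the transition state, 0.54, and that of N9-C2, 0.52, are about the same. The bond that breaks keeps an N9-C7 bond order of 0.78 at the transition state, and the former double bond shows a C2-C1 bond order of 1.22. Do the two new bonds grow separately or as a pair? Along the path C7-C1 and N9-C2 change together, and the calculation reports a synchronicity of 0.87 at the transition state. Is there any intermediate to look for? The path runs in one stage.

Does charge move on the way up? The alkene carbon that takes on nitrogen starts as C2 with a charge of -0.05 e at the reactant end of the path and continues as C2 with a charge of 0.11 e at the transition state. The formyl carbon starts as C7 with a charge of 0.31 e at the reactant end of the path and continues as C7 with a charge of 0.25 e at the transition state.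

What remains is the position of the top on the path, and that needs each bond's progress. C7-C1 has made 55% of its change in bond order, and N9-C2 has made 52% of its change in bond order. N9-C7 has made 35% of its change in bond order, and C7-C1 is further along than N9-C7 at the transition state. The three forming and breaking bonds have made 47% of their change in bond order on average at the transition state. The blind forecast that the transition state would be late does not hold: the saddle point is central. On the same geometries the more reliable ωB97M-V/def2-TZVP gives this step a barrier of 70.5 kcal/mol and a reaction energy of +17.7 kcal/mol.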